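The question is which bonds change in the step `C[c:2]1[n:6][n:9](-c2cccc(Cl)c2)[c:5](=O)[o:4]1>>C[C:2]#[N+:6][N-:9]c1cccc(Cl)c1.O=[C:5]=[O:4]`, how two kinds of calculation on one set of geometries place its barrier, and what to allow for on a next step of its class.

As drawn, a methyl group sits on C2, a chlorophenyl group sits on N9 with its chlorine meta to the ring carbon bonded to N9, and an exocyclic oxygen is double-bonded to C5.

The step drawn here, read from left to right, is a loss of carbon dioxide from a 1,3,4-oxadiazol-2(3H)-one to a nitrile imine.

The reactant holds a ring of five atoms, in the sequence C2, N6, N9, C5, O4, and that ring closes through the bond between O4 and C2. In the drawing C2 and N6 share a double bond, O4 links C2 to C5 by two single bonds, and N9 has single bonds to N6, to C5 and to the chlorophenyl group. The reactant carries no formal charges as drawn.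

Two ring bonds are lost: C2-O4 breaks and N9-C5 breaks, and that opens the ring. C2-N6 rises to a triple bond, and C5-O4 rises to a double bond. N6 and N9 stay joined, by a single line in both drawings.

In the open-chain product, C2 bears the methyl group and the triple bond to N6, N6 carries a formal positive charge, and N9 carries a formal negative charge beside its chlorophenyl group. The second product is carbon dioxide, in which C5 has double bonds to O4 and to the former exocyclic oxygen.

Geometries from B3LYP-D3(BJ)/def2-SVP; on them electronic energies in the gas phase, barriers from the reactant at its lowest located minimum.

From M06-2X/def2-TZVP to ωB97M-V/def2-TZVP this step's barrier goes from 58.9 kcal/mol to 59.4 kcal/mol: by +0.5 kcal/mol.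

Its class, 54 steps computed alike, has a median of +0.7 kcal/mol for that change, with eight of ten from +0.5 kcal/mol to +1.4 kcal/mol: this step lies at the lower edge of that span.

In eight of ten or more of these steps the class's median, added to the barrier at M06-2X/def2-TZVP, gave the barrier at ωB97M-V/def2-TZVP to within 0.7 kcal/mol: on a next step of the class computed alike allow for that much.

This step's own sum, 59.6 kcal/mol, misses its barrier at ωB97M-V/def2-TZVP by 0.2 kcal/mol: within the allowance; taken as it is, the barrier at M06-2X/def2-TZVP misses that at ωB97M-V/def2-TZVP by 0.5 kcal/mol; this step is itself among the 54 steps counted.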